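The hydrogen member is `[CH2:6]=[N+:2]=[N-:8].FC(F)[C:4]#[CH:1]>>FC(F)[C:4]1=[CH:1][N:8]=[N:2][CH2:6]1`, and the ethyl member is `CC[CH:6]=[N+:2]=[N-:8].FC(F)[C:4]#[CH:1]>>CC[C@H:6]1[N:2]=[N:8][CH:1]=[C:4]1C(F)F`.

As drawn, from left to right, either reaction is a 1,3-dipolar cycloaddition of a diazo compound to an alkyne.

The single change between the two structures lies on C6 of the diazo compound: where the hydrogen member has a hydrogen atom, the ethyl member has an ethyl group. The hydrogen member starts from diazomethane, whose C6 bears two hydrogens; in the ethyl member, C6 bears one hydrogen and the ethyl group. Each diazo compound is a chain of three atoms, C6, N2 and N8, drawn with a positive formal charge on N2 and a negative one on N8. The partner in each member is the same alkyne, whose triple bond joins C4 and C1; C4 carries a difluoromethyl group and C1 a hydrogen. In both reactions two bonds form, C6-C4 and N8-C1, and no bond breaks as drawn. C6-N2 drops to a single bond, and the triple bond C4-C1 becomes a double bond. The changed group sits directly on a reacting atom: C6 is one end of the new bond C6-C4. Each product is an uncharged ring of five atoms, running C6, C4, C1, N8, N2, with double bonds between C4 and C1 and between N2 and N8. In the hydrogen member's product C6 is a ring methylene group; in the ethyl member's product it is a stereocentre, drawn with one configuration.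

Which barrier is the lower is said only for gaps over 1.0 kcal/mol; both members' barriers are counted from the separated molecules; every barrier below is an electronic energy at B3LYP-D3(BJ)/def2-SVP; both media are asked on one set of geometries, optimised in the gas phase. In the gas phase one finds a barrier of 7.1 kcal/mol for the hydrogen member and of 5.2 kcal/mol for the ethyl member, a gap of 1.9 kcal/mol with the ethyl member as the lower. The hydrogen member's barrier stands at 9.0 kcal/mol and the ethyl member's at 6.5 kcal/mol in a conductor-like polarizable continuum model of acetonitrile: the two lie 2.5 kcal/mol apart, and the ethyl member has the lower barrier. From the gas phase to the conductor-like model of acetonitrile the hydrogen member's barrier moves by +1.9 kcal/mol and the ethyl member's by +1.3 kcal/mol; taken as the ethyl member's barrier less the hydrogen member's, the gap is -1.9 kcal/mol in the gas phase and -2.5 kcal/mol in the conductor-like model of acetonitrile, a move of 0.6 kcal/mol. Over 326 counted pairs, made of 312 reactions of this class, the median size of a barrier's move is 1.5 kcal/mol, that of a gap's move 0.6 kcal/mol; 1.4 kcal/mol or less holds for eight of ten gaps; where the gap is called in the gas phase, in 225 pairs, the order holds in the conductor-like model of acetonitrile in 203, turns in 1 and is too close to call in 21; the count holds this pair too. For a further pair of this class, what the gap is in the gas phase serves as the estimate in the conductor-like model of acetonitrile, and 1.4 kcal/mol is what eight of ten keep within; a barrier by itself moves by 1.5 kcal/mol in the median, at least twice as far as a gap (0.6 kcal/mol); these numbers are on the change of medium alone, not on how true the continuum model is. This pair's own move of the gap, 0.6 kcal/mol, lies within the 1.4 kcal/mol of eight in ten; the pair's order holds: the ethyl member has the lower barrier in the gas phase and in the conductor-like model of acetonitrile.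

How often such an estimate holds was counted on some computed cases of the class; for further cases it may hold less often.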